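Look at the drawing before any number. The reaction as drawn for the trifluoromethoxy member is `C/[N+:2]([CH2-:1])=[CH:9]\[C:6](C)=O.FC(F)(F)OC[C:3]#[CH:4]>>C[N:2]1[CH2:1][CH:4]=[C:3](COC(F)(F)F)[C@@H:9]1[C:6](C)=O`. In `[CH2-:1]/[N+:2](C)=[CH:9]/[C:6](C)=O`, C9 carries an acetyl group, N2 carries a methyl group, and C1 is a bare methylene end. In `[CH:4]#[C:3]COC(F)(F)F`, C4 is the terminal alkyne carbon with only a hydrogen on it, and C3 carries a methylene group that holds the ether oxygen. Two bonds form, C9-C3 and C1-C4. C3-C4 is triple in the alkyne and double in the product, and N2-C9 drops from double to single. The product `CC(=O)[C@H]1C(COC(F)(F)F)=CCN1C` is a five-membered ring with one nitrogen in it.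

The ethoxy member uses `[CH:4]#[C:3]COCC` and keeps everything else. The one change is the group on that methylene: trifluoromethoxy in one alkyne, ethoxy in the other. It sits on no atom that gains a bond but on a neighbour of one, with the methylene standing between it and C3.

The forecaster reasoned that the trifluoromethoxy group would pull electron density out of the triple bond through the methylene. It thought that this pull would lower the alkyne's frontier orbitals and give a slightly stronger interaction with the other molecule at the transition state. The methylene in between was thought to weaken the effect. The forecaster expected the trifluoromethoxy member to have the lower barrier, and it guessed a size for the gap.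

Here the level is ωB97M-V/def2-TZVP//B3LYP-D3(BJ)/def2-SVP in the gas phase, energies are told in electronic energy and a barrier is measured from the separated molecules, save where something else is named. The blind forecast that the trifluoromethoxy member would have the lower barrier holds: the barrier in electronic energy above the separated molecules at ωB97M-V/def2-TZVP//B3LYP-D3(BJ)/def2-SVP in the gas phase for the trifluoromethoxy member, 1.7 kcal/mol, is lower than that for the ethoxy member, 3.0 kcal/mol. As to the size of the gap, the blind forecast of 1.5 kcal/mol for the gap by which the trifluoromethoxy member would lie below the other, both barriers taken in electronic energy above the separated molecules at ωB97M-V/def2-TZVP//B3LYP-D3(BJ)/def2-SVP in the gas phase, came out 0.2 kcal/mol too large, which counts as a hit. Stepping from one member to the other, the barrier in electronic energy above the separated molecules at ωB97M-V/def2-TZVP//B3LYP-D3(BJ)/def2-SVP in the gas phase of the ethoxy member lies 1.3 kcal/mol above that of the trifluoromethoxy member.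

What do the two transition states look like? The charges are IAO charges and the bond orders are of Wiberg's kind, in the IAO basis, at B3LYP-D3(BJ)/def2-SVP. The transition state is early in both members. The changed group hangs on the methylene at C3, and a chemist asks about C9-C3 and then about C1-C4. For these forming bonds, C1-C4 at the transition state of the trifluoromethoxy member, 2.28 Å, is shorter than C9-C3, 2.58 Å, and C1-C4 at the transition state of the ethoxy member, 2.27 Å, is shorter than C9-C3, 2.56 Å. Across the reacting atoms, the two members are about the same in the C9-C3 distance, the C1-C4 distance, the charge on C9, the charge on C1 and the charge on C3, all at the transition state. Then comes C4, the other end of the triple bond from the methylene group: the charge on C4 at the transition state of the ethoxy member, -0.26 e, is more negative than that at the transition state of the trifluoromethoxy member, -0.23 e.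

The step closes on the ring product, and the reaction energy in electronic energy between the separate, relaxed molecules of the two sides at ωB97M-V/def2-TZVP//B3LYP-D3(BJ)/def2-SVP in the gas phase for the ethoxy member, -77.8 kcal/mol, is higher than that for the trifluoromethoxy member, -79.2 kcal/mol. Last comes one more pair of barriers: the barrier in electronic energy above the separated molecules at B3LYP-D3(BJ)/def2-SVP in the gas phase for the trifluoromethoxy member, -1.7 kcal/mol, is lower than that for the ethoxy member, -0.2 kcal/mol.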